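Student: How far along its path does the saddle point of this step lie, and does the step go with its class?

Tutor: Start with the bonds that have to be made and broken, and read their labels off the reaction as drawn: `CC(=O)[N-:7][N+:4](C)=[CH2:8].[CH:1]#[CH:3]>>CC(=O)[N:7]1[N:4](C)[CH2:8][CH:1]=[CH:3]1`. As drawn, from left to right, this step is a 1,3-dipolar cycloaddition of an azomethine imine to an alkyne.

Let us take the bonds one at a time. Two bonds form: C8-C1 and N7-C3. Neither stands on the left of the arrow, and both stand in the product. No bond is drawn as breaking outright. Two bonds stay in place and change their drawn order instead. C8-N4 is a double bond in the azomethine imine `[CH2:8]=[N+:4](C)[N-:7]C(C)=O`, and in the product C8-N4 drops to a single bond. C1-C3 is a triple bond in the alkyne `C#C` and a double bond in the product.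

Now look at what each reacting atom carries. In the azomethine imine, the three atoms C8, N4 and N7 form a chain. C8 is a methylene end: it bears two hydrogens and is otherwise joined to N4 alone. N4 bears a formal positive charge and a methyl group, and it is the middle atom of the chain. N7 bears a formal negative charge and an acetyl group, so the carbonyl carbon of that group sits directly on N7, with the carbonyl oxygen and a methyl group on that carbon. The alkyne is as plain as an alkyne can be drawn: C1 and C3 each bear one hydrogen and no other group, and the two carbons differ by their labels alone.

The two ends of the chain meet the two carbons of the alkyne: C8 joins C1, and N7 joins C3. The product `CC(=O)[N:7]1[CH:3]=[CH:1][CH2:8][N:4]1C` is neutral as drawn and holds a five-membered ring of two nitrogens and three carbons. Going round that ring from the acetyl-bearing nitrogen N7, one meets N4 with its methyl group, then the methylene carbon C8, then C1, then C3, which closes back onto N7. The nitrogen-nitrogen bond stays in place throughout, and the formal charges of N4 and N7 are gone on the right of the arrow.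

How far a bond has come means the share that it has made of its change in Wiberg bond order between the path's two ends; energies are electronic, at B3LYP-D3(BJ)/def2-SVP, in the gas phase, counted from the complex of the two partners. 10.3 kcal/mol is the barrier, -61.0 kcal/mol the reaction energy. The saddle point has C8-C1 at 2.29 Å (bond order 0.28) and N7-C3 at 2.29 Å (bond order 0.25). There the two forming bonds have come 24% of their way on the mean; in its class, 57 steps computed alike, the median is 24% and eight of ten lie between 23% and 26%: this step lies at that median. Up to a reaction energy of -58.7 kcal/mol, their median, these steps make up the more downhill half, with saddle points at a median of 24%; the other half at 25%: within a point of each other: in this class the two halves do not part; this step is of the more downhill half. Three classes, computed alike and ordered by their median reaction energies, each with that median and, behind it, the median of how far the bonds have come at its saddle points: this step's class, 57 steps: -58.7 kcal/mol, 24%; a 1,3-dipolar cycloaddition of an azide to an alkene, 434 steps: -21.0 kcal/mol, 35%; a loss of dihydrogen from a five-membered ring (a 1,4-elimination across the ring), 128 steps: +10.1 kcal/mol, 47%. On a next step of this step's class allow for 2 points to either side of the class's median: eight of ten or more of its steps lie within that.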